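In `C[S@@:2](=O)[O:3][CH2:7][C:5](c1ccccc1Cl)=[CH2:1]>>C[S@:2](=O)([CH2:1][C:5](c1ccccc1Cl)=[CH2:7])=[O:3]`, C1-S2 forms. In the same step, C7-O3 breaks. As drawn, from left to right, this step is a [2,3] rearrangement of an allyl sulfinate to an allyl sulfone. In the reactant, S2 bears a methyl group, a doubly bonded oxygen and O3, and O3 joins S2 to the methylene carbon C7. C7 is attached to C5, which carries a phenyl ring with a chlorine ortho to C5 and is double-bonded to the terminal methylene carbon C1. At the saddle point, the reacting atoms S2, O3, C7, C5 and C1 form a ring of five atoms. In the product, O3-S2 rises to a double bond, C1-C5 drops to a single bond and C5-C7 rises to a double bond. S2 now bears two doubly bonded oxygens, C1 is a methylene carbon linking S2 to C5, and C7 is the terminal methylene carbon. Electronic energies in the gas phase, barriers from the reactant at its lowest located minimum; both levels on geometries from B3LYP-D3(BJ)/def2-SVP. From B3LYP/def2-SVP to B3LYP-D3(BJ)/def2-SVP this step's barrier goes from 36.1 kcal/mol to 35.9 kcal/mol: by -0.2 kcal/mol. Over 38 steps of the class, computed alike, that change has a median of -1.1 kcal/mol; its middle eight tenths run from -2.2 kcal/mol to -0.3 kcal/mol: this step lies over the upper end of that span. For a next step of this class computed alike: add the class's median to the barrier at B3LYP/def2-SVP and allow for 1.1 kcal/mol: in eight of ten or more of these steps the sum lay that near the barrier at B3LYP-D3(BJ)/def2-SVP. This step's own barriers, 36.1 kcal/mol at B3LYP/def2-SVP and 35.9 kcal/mol at B3LYP-D3(BJ)/def2-SVP, differ by 0.2 kcal/mol; once the median is added the distance is 0.9 kcal/mol (the sum: 35.0 kcal/mol): within the allowance; here the barrier at B3LYP/def2-SVP taken as it is lies nearer than the sum; the allowance is the longer of the span's two sides from the median, so a step beyond the end nearer the median can still lie within the allowance. This step is itself among the 38 steps counted.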